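Look at `[H]/N=[C:9](\C)[CH:2](N)[OH:6]`. C2 carries an amino group and the oxygen O6, and O6 still holds its hydrogen H6. Next to C2 sits C9, which bears a methyl group and an imine nitrogen with its own hydrogen. The partner is plain dinitrogen, `[N:3]#[N:5]`, with N3 and N5 joined by a triple bond. On the other side of the arrow stand `[H]/N=N\C(C)=N\[H]` and `NC=O`.

Counting from the drawings, two bonds form, N5-H6 and C9-N3, and two break, H6-O6 and C9-C2. C2-O6 rises to a double bond. N3-N5 is drawn triple on the left and double on the right. H6 lands on N5, C9 lands on N3, and C2 leaves with its amino group and O6. At the saddle point the reacting atoms form a ring of six atoms: C9, C2, O6, H6, N5 and N3.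

That saddle point and the minima on both sides were optimised at B3LYP-D3(BJ)/def2-SVP, and each other level here is a single point on those same geometries. Anyone planning around such a number has plain questions. How high is the barrier? What do the other levels make of the same structures? What does the dispersion term contribute? Barriers are counted from the separated molecules; unless something else is named they are given in electronic energy, in the gas phase, at B3LYP-D3(BJ)/def2-SVP.

For this saddle point the calculation finds a 75.9 kcal/mol barrier in electronic energy above the separated molecules at B3LYP-D3(BJ)/def2-SVP in the gas phase. The same structures carry a 79.7 kcal/mol barrier in electronic energy above the separated molecules at B3LYP/def2-SVP//B3LYP-D3(BJ)/def2-SVP in the gas phase. A single point with another functional and another basis set yields a 93.8 kcal/mol barrier in electronic energy above the separated molecules at ωB97M-V/def2-TZVP//B3LYP-D3(BJ)/def2-SVP in the gas phase.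

Now the reaction energies, from the two starting molecules to the two products. The geometry's own level comes out with a reaction energy of 48.9 kcal/mol in electronic energy between the separate, relaxed molecules of the two sides at B3LYP-D3(BJ)/def2-SVP in the gas phase. Next comes a reaction energy of 47.2 kcal/mol in electronic energy between the separate, relaxed molecules of the two sides at B3LYP/def2-SVP//B3LYP-D3(BJ)/def2-SVP in the gas phase. The last of the three levels brings a reaction energy of 55.6 kcal/mol in electronic energy between the separate, relaxed molecules of the two sides at ωB97M-V/def2-TZVP//B3LYP-D3(BJ)/def2-SVP in the gas phase.

Back to the saddle point, and to the gaps between levels. What is the dispersion term worth here? At B3LYP-D3(BJ)/def2-SVP, in electronic energy, the D3(BJ) dispersion term lowers the barrier, counted from the separated molecules, by 3.8 kcal/mol. And what separates the geometry's own level from the remaining one? Set against B3LYP-D3(BJ)/def2-SVP, ωB97M-V/def2-TZVP//B3LYP-D3(BJ)/def2-SVP raises the barrier, counted from the separated molecules, by 17.9 kcal/mol, both in electronic energy in the gas phase.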